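`C[C@@H:9]1[CH2:2][C:4](c2c(F)c(F)c(F)c(F)c2F)=[N:1]1>>C/[CH:9]=[N:1]/[C:4](c1c(F)c(F)c(F)c(F)c1F)=[CH2:2]`

`CCC(=O)[C:4]1=[N:1][C@@H:9](C)[CH2:2]1>>CCC(=O)[C:4](/[N:1]=[CH:9]/C)=[CH2:2]`

Each of the two reactions drawn here, read from left to right, is a four-electron ring opening of a 1-azetine.

The ring is common to both: the pentafluorophenyl member and the propanoyl member each start from a four-membered ring of one nitrogen and three carbons. Walking round it, N1 is single-bonded to C9, C9 to C2 and C2 to C4, and C4 is double-bonded to N1. C2 is a ring methylene. C9 carries a methyl group and a hydrogen and is a stereocentre. The bond work is the same in both reactions: C2-C9 breaks, and the ring opens. No new bond forms between atoms that were apart. Along the chain that remains, C2-C4 rises to a double bond, N1-C9 rises to a double bond, and C4-N1 drops to a single bond.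

The one group that is changed sits on C4. In the pentafluorophenyl member it is a benzene ring with five fluorines, joined to C4 through a ring carbon. In the propanoyl member it is a ketone carbonyl carrying an ethyl group, joined to C4 through the carbonyl carbon. C4 is neither end of the bond that breaks; it stands next to C2, one end of that bond. C4 keeps its three neighbours throughout.

Each product is an open chain: a methylene end C2 double-bonded to C4, C4 single-bonded to N1, and N1 double-bonded to C9, which carries the methyl group and a hydrogen. The varied group stays on C4.

One set of geometries, from B3LYP-D3(BJ)/def2-SVP, serves both levels; the two barriers have one kind of zero: the reactant at its lowest located minimum; no lower barrier is named where the two lie within 1.0 kcal/mol; the numbers compared are electronic energies in the gas phase.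

The pentafluorophenyl member's barrier stands at 32.6 kcal/mol and the propanoyl member's at 31.0 kcal/mol at B3LYP-D3(BJ)/def2-SVP, a gap of 1.6 kcal/mol with the propanoyl member as the lower.

The pentafluorophenyl member comes to a barrier of 30.9 kcal/mol at B3LYP-D3(BJ)/def2-TZVP, the propanoyl member to one of 29.7 kcal/mol; between the two lies a gap of 1.2 kcal/mol, the propanoyl member being the lower.

From B3LYP-D3(BJ)/def2-SVP to B3LYP-D3(BJ)/def2-TZVP the pentafluorophenyl member's barrier moves by -1.7 kcal/mol and the propanoyl member's by -1.3 kcal/mol: the gap (the propanoyl member's barrier less the pentafluorophenyl member's) goes from -1.6 kcal/mol to -1.2 kcal/mol and so moves by 0.4 kcal/mol.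

Among 399 counted pairs that 336 reactions of the class form, the same change of level moves a barrier by 1.3 kcal/mol in the median and a pair's gap by 0.3 kcal/mol, sizes without sign; eight of ten gaps move by 1.0 kcal/mol or less; where the gap is called at B3LYP-D3(BJ)/def2-SVP, in 266 pairs, the order holds at B3LYP-D3(BJ)/def2-TZVP in 243, turns in none and is too close to call in 23; this pair is among those counted.

Where a further pair of the class comes in, the gap at B3LYP-D3(BJ)/def2-TZVP is estimated as the gap at B3LYP-D3(BJ)/def2-SVP, plus or minus 1.0 kcal/mol in eight cases of ten; against a gap's 0.3 kcal/mol, a barrier's own median move is 1.3 kcal/mol: twice as much or more; what is counted is how the change of level carries through a pair, not the error of either level.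

This pair's gap moves by 0.4 kcal/mol, within the 1.0 kcal/mol that eight of ten keep; the order of the two holds, with the propanoyl member the lower at B3LYP-D3(BJ)/def2-SVP as at B3LYP-D3(BJ)/def2-TZVP.

How often such an estimate holds was counted on some computed cases of the class; for further cases it may hold less often.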